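In the step as drawn, `[H]/N=[C:6](\[O:1]N)[N:5](C)[CH3:4]>>C[N:5]=[C:6]=N.N[O:1][CH3:4]`, the central carbon C6 stands between O1 and N5, and the methyl carbon C4 sits on N5. A carbon-oxygen bond forms, a carbon-nitrogen bond breaks, a carbon-oxygen bond breaks and a carbon-nitrogen single bond becomes a double bond: this step and the other members of its class, steps that start from one molecule, taken from two public data sets and computed anew, share this pattern of bonds. Membership goes by the changing bonds and by which of them share an atom, not by what else the molecule bears; the largest member has 10 non-hydrogen atoms. The reactant is one open-chain molecule, and C6 bears three groups: an imine nitrogen with one hydrogen, the oxygen O1 and the dimethylamino nitrogen N5. O1 links C6 to an amino group. N5 carries two methyl groups, and C4 is the carbon of one of them, with three hydrogens and N5 as its only other neighbour. C4 and O1 are unbonded in the reactant, with N5 and C6 between them along the chain. C4-O1 forms and C4-N5 breaks, which gives the methyl carbon C4 the partner O1 in place of N5. C6-O1 breaks, and N5-C6 rises to a double bond. At the saddle point the reacting atoms C4, O1, C6 and N5 form a ring of four atoms. Two molecules result: `C[N:5]=[C:6]=N`, a carbodiimide in which C6 bears two double bonds and N5 bears one methyl group, and `[CH3:4][O:1]N`, methoxyamine, in which O1 bears C4 and the amino group. In this class one molecule passes through the saddle point; its barriers here are measured from the minimum at the reactant end of the path, at B3LYP-D3(BJ)/def2-SVP, on that level's own geometries and harmonic frequencies, the gas ideal at 1 atm, 298.15 K. A free energy of activation holds more than the electronic barrier: the changes in zero-point energy and thermal enthalpy, and the entropy change times minus the temperature. For this step the calculation gives 88.0 kcal/mol in electronic energy and 83.7 kcal/mol in free energy: its correction is -4.3 kcal/mol. -1.1 kcal/mol is the entropy term by itself: translation and nearly all rotation of the single molecule carry through to the saddle point unchanged. Counted over 134 of the class's steps, the correction has a median of -2.9 kcal/mol; the middle four fifths reach from -4.4 kcal/mol to -1.5 kcal/mol; the step told here lies inside that range. An estimate for a further step of the class: its electronic barrier with 2.9 kcal/mol taken off, give or take 1.5 kcal/mol; at least four counted steps in five bear that out. Applied here the rule yields 85.1 kcal/mol, the calculation 83.7 kcal/mol; that leaves 1.4 kcal/mol, which is inside the margin.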